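Which bonds change when this nitrile ylide meets this alkyne, and what should I allow for on the barrier of a next step of its class?

Let us begin with the drawing: `CC[C:1]#[N+:5][CH2-:2].C[C:9]#[C:7]c1ccc(C#N)cc1>>CC[C:1]1=[N:5][CH2:2][C:7](c2ccc(C#N)cc2)=[C:9]1C`. As drawn, from left to right, this step is a 1,3-dipolar cycloaddition of a nitrile ylide to an alkyne.

Take the nitrile ylide along its three-atom chain. C1 carries an ethyl group and is joined by a triple bond to N5, which bears the formal positive charge. N5 is bonded to C2, a methylene end with the formal negative charge. Now turn to the alkyne, whose triple bond lies between C9 and C7. C9 carries a methyl group, and C7 carries a benzene ring with a cyano group in the para position.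

Each end of the chain has one alkyne carbon to bond with. Two bonds form: C1-C9 joins the ethyl-bearing carbon to the methyl-bearing carbon, and C2-C7 joins the methylene end to the aryl-bearing carbon. The product has a new five-membered ring made of C1, N5, C2, C7 and C9, and it bears no formal charges. In that ring, C1 has a double bond to N5, and C9-C7, drawn triple in the alkyne, is a double bond.

Barriers from the complex of the two partners, in electronic energy, in the gas phase, on geometries optimised at B3LYP-D3(BJ)/def2-SVP. 11.3 kcal/mol at B3LYP-D3(BJ)/def2-SVP, 11.9 kcal/mol at B3LYP-D3(BJ)/def2-TZVP: this step's barrier moves by +0.6 kcal/mol between the two. Its class, 61 steps computed alike, has a median of +0.4 kcal/mol for that change, with eight of ten from -0.1 kcal/mol to +0.6 kcal/mol: this step lies at the upper edge of that span. A small median move, +0.4 kcal/mol: the allowance is what to mind; the class's median added to the barrier at B3LYP-D3(BJ)/def2-SVP estimates the barrier at B3LYP-D3(BJ)/def2-TZVP for a next step computed alike, 0.5 kcal/mol being the allowance: it held in eight of ten or more of these steps. The bare distance between this step's two barriers is 0.6 kcal/mol; the median puts the sum at 11.7 kcal/mol, a distance of 0.2 kcal/mol: within the allowance. This step belongs to the 61 steps counted.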